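Here is the step on the board: `CS(=O)(=O)[N:2]=[N+:8]=[N-:1].O=C(C1CC1)[CH:3]=[CH2:6]>>CS(=O)(=O)[N:2]1[N:8]=[N:1][CH2:6][C@H:3]1C(=O)C1CC1`. We have two bonds to make, N2-C3 and N1-C6. N2 carries the sulfonyl group, C3 carries the carbonyl group with its cyclopropyl ring, and C6 is the methylene end of the alkene. In the same step, N2-N8 drops to a single bond and C3-C6 drops to a single bond. N2, N8, N1, C6 and C3 end up in a ring of five atoms. The step drawn here, read from left to right, is a 1,3-dipolar cycloaddition of an azide to an alkene.

Between the two ends of this step lies a saddle point, and we want to talk about its height. What do we mean when we say "the barrier"? From which point on the path do we count it? And how far does the number move when we keep the structures and change the method?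

Let us fix our terms: unless the sentence names something else, read every energy as electronic energy at ωB97M-V/def2-TZVP on geometries from B3LYP-D3(BJ)/def2-SVP in the gas phase and every barrier as measured from the separated molecules. On that convention the calculation gives a barrier of 16.0 kcal/mol at ωB97M-V/def2-TZVP//B3LYP-D3(BJ)/def2-SVP in the gas phase, in electronic energy, above the separated molecules.

Now the starting point. The two molecules also form a complex, the minimum at the reactant end of the path, and that minimum is a starting point of its own. From there the saddle point has a barrier of 23.2 kcal/mol at ωB97M-V/def2-TZVP//B3LYP-D3(BJ)/def2-SVP in the gas phase, in electronic energy, above the complex of the two partners. How far apart do the two zeros lie? Counted from the complex of the two partners the barrier in electronic energy at B3LYP-D3(BJ)/def2-SVP in the gas phase is 11.1 kcal/mol higher than counted from the separated molecules. Keep basis-set superposition in mind: with a double-zeta basis, partners that sit close use each other's basis functions, so the complex and the saddle point both come out a few kcal/mol too low relative to the separated molecules.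

Next we leave every structure where it is and change the method alone. With the saddle point and the minima on both sides kept as optimised at B3LYP-D3(BJ)/def2-SVP, the barrier in electronic energy above the separated molecules in the gas phase comes to 8.1 kcal/mol at B3LYP-D3(BJ)/def2-SVP, 6.9 kcal/mol at B3LYP-D3(BJ)/6-31G(d), 12.9 kcal/mol at B3LYP-D3(BJ)/def2-TZVP, 12.7 kcal/mol at M06-2X/6-31G(d) and 16.0 kcal/mol at ωB97M-V/def2-TZVP. Let us take the shifts one at a time. With the functional kept and the basis set changed, going from B3LYP-D3(BJ)/def2-SVP to B3LYP-D3(BJ)/6-31G(d)//B3LYP-D3(BJ)/def2-SVP, in electronic energy in the gas phase, lowers the barrier, counted from the separated molecules, by 1.2 kcal/mol. With the functional kept and another basis set in its place, going from B3LYP-D3(BJ)/def2-SVP to B3LYP-D3(BJ)/def2-TZVP//B3LYP-D3(BJ)/def2-SVP, in electronic energy in the gas phase, raises the barrier, counted from the separated molecules, by 4.8 kcal/mol. With functional and basis set both changed, going from B3LYP-D3(BJ)/def2-SVP to M06-2X/6-31G(d)//B3LYP-D3(BJ)/def2-SVP, in electronic energy in the gas phase, raises the barrier, counted from the separated molecules, by 4.6 kcal/mol.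

And where does the step end up, once the new ring stands? The path has a reaction energy of -22.6 kcal/mol at ωB97M-V/def2-TZVP//B3LYP-D3(BJ)/def2-SVP in the gas phase, in electronic energy, between the minima at the two ends of the path. It also has a reaction energy of -17.2 kcal/mol at B3LYP-D3(BJ)/def2-SVP in the gas phase, in electronic energy, between the minima at the two ends of the path.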